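The nitrile oxide `C[C:4]#[N+:6][O-:7]` carries a methyl group on C4, and C4 is triply bonded to N6. N6 bears a formal positive charge and is bonded to O7, which bears a formal negative charge. Its partner `C[C:8]1=[CH:3]CCC1=O` is a five-membered carbon ring that holds a ketone and one carbon-carbon double bond, C8-C3. C8 stands beside the carbonyl carbon and bears a methyl group. C3, the other end of the double bond, bears one hydrogen and is joined to a ring methylene group. A second methylene group links that one to the carbonyl carbon. The reaction as drawn is `C[C:4]#[N+:6][O-:7].C[C:8]1=[CH:3]CCC1=O>>C[C:4]1=[N:6][O:7][C@@H:3]2CCC(=O)[C@:8]12C`. C4-C8 forms, joining the carbon of the nitrile oxide to the methyl-bearing alkene carbon, and O7-C3 forms, joining the oxygen to the alkene carbon that bears hydrogen. In the same step C4-N6 drops to a double bond and C8-C3 drops to a single bond. At the transition state, the atoms C4, N6, O7, C3 and C8 form a ring of five atoms. The product `C[C:4]1=[N:6][O:7][C@@H:3]2CCC(=O)[C@:8]12C` has two fused five-membered rings and no formal charges. One ring holds three carbons, one nitrogen and one oxygen; the other is the carbocycle of the ketone. C3 and C8 are the two atoms shared by both rings. The methyl group of the nitrile oxide stays on C4. The methyl group of the ketone partner stays on C8, which now carries four carbon substituents: that methyl group, C4, C3 and the carbonyl carbon. C3 keeps its hydrogen and now carries O7. The ketone group and both methylene groups remain in the carbocycle.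

For this reaction's class there is a card, counted over 34 reactions that we computed ourselves; as drawn, each is a 1,3-dipolar cycloaddition of a nitrile oxide to an alkene, and each has a path that joins its two ends; all of them pair a nitrile oxide with a cyclic enone, come from parent structures in which the group on the nitrile oxide's carbon and the group on the double-bond carbon beside the carbonyl carbon of the cyclopentenone are varied, and have 10 to 12 non-hydrogen atoms in all. Energies are electronic energies at ωB97M-V/def2-TZVP//B3LYP-D3(BJ)/def2-SVP in the gas phase; a barrier counts from the separated molecules. Eight of ten barriers of the card lie between 8.8 kcal/mol and 15.0 kcal/mol; the median is 12.2 kcal/mol. Tried on its own members, each left out in turn, the median of the others misses the calculated barrier by 2.3 kcal/mol on the mean; 41% of these estimates lie within two kcal/mol. Made without this reaction, the estimate is 12.3 kcal/mol. Its calculated barrier is 11.6 kcal/mol. This barrier lies inside the span in which eight of ten of the card's barriers lie. At 0.7 kcal/mol too high, the estimate's miss is smaller than the card's mean error of 2.3 kcal/mol. At the saddle point, for C4-C8 the card's middle eight tenths run from 2.11 Å to 2.26 Å, the card's estimate is 2.21 Å, the calculated length 2.22 Å; for O7-C3 the card's middle eight tenths run from 2.16 Å to 2.56 Å, the card's estimate is 2.31 Å, the calculated length 2.16 Å. Judged by how far the bond changes have come, the transition state is early.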